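The ring of atoms in which the bonds change has four members at the saddle point of this step: `C[C:7]([N:5]=[C:3]=N)=[CH2:2]>>[H]/N=[C:3]1\[N:5]=[C:7](C)[CH2:2]1`. A carbon-carbon bond forms, a carbon-nitrogen single bond becomes a double bond, a carbon-carbon double bond becomes a single bond and a carbon-nitrogen double bond becomes a single bond: this pattern the step shares with the other members of its class, steps that start from one molecule, all from a public data set, all recomputed at one level. For the class it counts which bonds change and which of them share an atom, nothing else in the molecule; no member has more than 10 non-hydrogen atoms.

The reactant is an open-chain carbodiimide with six non-hydrogen atoms and no formal charge on any of them. Its alkene part is C2 and C7. C2 is a methylene end with two hydrogens, and C7 carries the methyl group and is joined to N5 by a single bond. N5 has no hydrogen and links C7 to C3. C3 is the carbon between the two nitrogens, with one double bond to N5 and another to the terminal nitrogen, and that terminal nitrogen bears one hydrogen. Along the chain, C2 and C3 stand three bonds apart, with C7 and N5 between them. Reactant and product have the same formula, so this is a ring closure within one molecule. C2-C3 is the new bond. C7-N5 rises to a double bond, while C7-C2 and N5-C3 each drop to a single bond. The product holds a new four-membered ring, in which C2 is a methylene between C3 and C7, and C3 now carries the terminal nitrogen as an imine outside the ring.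

Both barriers count from the minimum at the reactant end of the path, at B3LYP-D3(BJ)/def2-SVP in the gas phase, with geometries and harmonic frequencies of that level; in this class one molecule passes through the saddle point. Zero-point energy is what a molecule's vibrations keep at absolute zero; a barrier takes in its change from starting point to saddle point. The electronic barrier of this step, 42.5 kcal/mol, becomes 41.6 kcal/mol with zero-point energy: the correction amounts to -0.9 kcal/mol. 190 steps of the class are counted: their median correction is -0.9 kcal/mol, and four of five run from -1.7 kcal/mol to -0.4 kcal/mol; this step's correction lies inside that range. An estimate for a further step of the class: its electronic barrier with 0.9 kcal/mol taken off, give or take 0.8 kcal/mol; at least four counted steps in five bear that out. For this step the median correction gives 41.6 kcal/mol, the computed barrier 41.6 kcal/mol: a gap of 0.0 kcal/mol, inside the margin.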